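In `COC(=O)C[NH2+:5][BH3-:1].CC(C)[CH:8]=[O:3]>>COC(=O)C[NH:5][BH2:1].CC(C)[CH2:8][OH:3]`, a methylene group carrying a methyl ester stands on the nitrogen N5, and an isopropyl group stands on the carbonyl carbon C8. As drawn, from left to right, this step is a transfer of two hydrogens from an amine borane to a carbonyl group.

The amine borane `COC(=O)C[NH2+:5][BH3-:1]` is drawn as an open chain: the ester carbonyl carbon is joined to the methylene group, the methylene group to N5, and N5 to the boron B1. N5 carries a formal positive charge and two hydrogens, of which H5 is the one that moves. B1 carries a formal negative charge and three hydrogens, of which H1 is the one that moves. The two hydrogens that are transferred therefore sit on neighbouring atoms, one at each end of the B1-N5 bond. The ester group is attached at the methylene carbon and stands apart from both of these atoms.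

The second molecule, `CC(C)[CH:8]=[O:3]`, is an aldehyde and is uncharged as drawn. C8 bears one hydrogen and the isopropyl group, and a double bond joins it to O3, which bears no hydrogen.

Four bonds to hydrogen change in this step. H5-N5 breaks and H5-O3 forms, so H5 passes from nitrogen to oxygen. B1-H1 breaks and H1-C8 forms, so H1 passes from boron to carbon. C8-O3 drops to a single bond.

New on the right are the alcohol `CC(C)[CH2:8][OH:3]`, in which C8 bears two hydrogens and O3 bears the former H5, and `[BH2:1][NH:5]CC(=O)OC`, in which N5 bears one hydrogen, B1 bears two, and both atoms are formally uncharged.

Barriers from the complex of the two partners, in electronic energy, in the gas phase, on geometries optimised at B3LYP-D3(BJ)/def2-SVP. A complex of the two molecules lies 12.8 kcal/mol below them at B3LYP-D3(BJ)/def2-SVP, and the saddle point 1.3 kcal/mol below them: counted from the separated molecules the barrier would be negative, so the barriers here count from the complex. Keep basis-set superposition in mind: with a double-zeta basis, partners that sit close use each other's basis functions, so the complex and the saddle point both come out a few kcal/mol too low relative to the separated molecules. At B3LYP-D3(BJ)/def2-SVP this step's barrier is 11.5 kcal/mol, at ωB97M-V/def2-TZVP 15.4 kcal/mol: a move by +3.9 kcal/mol. The class's own record, 155 steps computed alike: a median move of +3.4 kcal/mol, eight of ten from +2.4 kcal/mol to +4.3 kcal/mol: this step lies inside that span. Add the class's median to a barrier at B3LYP-D3(BJ)/def2-SVP: in eight of ten or more of these steps the sum lay within 1.0 kcal/mol of the barrier at ωB97M-V/def2-TZVP; on a next step of the class allow for as much. For this step the sum is 14.9 kcal/mol and the barrier at ωB97M-V/def2-TZVP 15.4 kcal/mol: 0.5 kcal/mol apart, within the allowance; without the median added the miss is 3.9 kcal/mol; this step is itself among the 155 steps counted.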